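Let us put on the board what the forecaster could see, and what stayed hidden. It had the drawn structures, the four bonds that change, the method and the medium. It had no energy, no distance and no bond order from the calculation.

The starting molecule is `C=[C:6](C[N:2](O)[C:1](C)=O)[NH2:4]`. N2 carries a hydroxyl group and the acetyl carbon C1, and a methylene group links it to C6. C6 bears the amino nitrogen N4 and a terminal methylene group. On the right of the arrow we draw `C=[C:6]1C[N:2]1O`, a ring of three atoms, and the amide `C[C:1](=O)[NH2:4]`. So N2-C6 forms and C1-N4 forms, while C6-N4 breaks and N2-C1 breaks. At the transition state the reacting atoms N2, C1, N4 and C6 make a ring of four atoms.

Now the reasoning from the structures alone. The forecaster pictured a tight exchange in which an amide bond and an enamine bond would be weakened at once. It reasoned that the new bonds would pay back only once the small ring had closed, so the barrier should be set by that uncompensated weakening. The forecaster judged the products to be costly in energy next to the starting molecule. It expected the transition state to sit late for that reason, with the ring largely formed and both breaking bonds already long. The forecaster thought that the carbonyl carbon would keep its grip on N2 until N4 had arrived, so N2-C1 should be somewhat less stretched than C6-N4.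

We turn to the optimised saddle point and walk round the ring. The enamine bond starts from a C6-N4 distance of 1.40 Å at the reactant end of the path, and the saddle point has a C6-N4 distance of 1.89 Å at the transition state. The forecast of 1.95 Å for C6-N4 is 0.06 Å longer than the calculated value and counts as a hit. Next to it on the board is the amide bond, which starts from an N2-C1 distance of 1.37 Å at the reactant end of the path and stands at an N2-C1 distance of 1.58 Å at the transition state. For this bond, the forecast of 1.90 Å for N2-C1 is 0.32 Å longer than the calculated value. The two new contacts complete the ring: N2-C6 at the transition state, 1.71 Å, is longer than C1-N4, 1.55 Å.

How does the molecule move across the saddle? The structure has a single imaginary frequency of 601i cm-1. In that motion C6-N4 makes up 61% of the stretching of the four forming and breaking bonds in the imaginary mode, and N2-C6 makes up 26% of the stretching of the four forming and breaking bonds in the imaginary mode.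

How far has each bond come? A word on definitions: the bond orders are of Wiberg's kind, in the IAO basis and the charges are IAO charges, at B3LYP-D3(BJ)/def2-SVP. Among the breaking bonds, C6-N4 has made 57% of its change in bond order at the transition state, and N2-C1 has made 42% of its change in bond order. Among the forming bonds, N2-C6 has made 54% of its change in bond order, and C1-N4 has made 64% of its change in bond order. Over the whole ring, the four forming and breaking bonds have made 54% of their change in bond order on average. The computed path adds a synchronicity of 0.92 at the transition state, and along the path the bonds change in one stage. That brings us to where the saddle point lies on the path: the blind forecast that the transition state would be late does not hold: the saddle point is central.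

The energies remain. Our convention for them: energies are given in electronic energy at M06-2X/def2-TZVP//B3LYP-D3(BJ)/def2-SVP in the gas phase, unless something else is named, and a barrier is counted from the minimum at the reactant end of the path. Across the arrow the calculation gives a reaction energy of 29.9 kcal/mol in electronic energy between the minima at the two ends of the path at M06-2X/def2-TZVP//B3LYP-D3(BJ)/def2-SVP in the gas phase. We also check the climb with other functionals, and one of them returns a 96.0 kcal/mol barrier in electronic energy above the minimum at the reactant end of the path at ωB97M-V/def2-TZVP//B3LYP-D3(BJ)/def2-SVP in the gas phase. The value we write in the corner of the board is a 96.4 kcal/mol barrier in electronic energy above the minimum at the reactant end of the path at M06-2X/def2-TZVP//B3LYP-D3(BJ)/def2-SVP in the gas phase. The blind forecast of 58.0 kcal/mol for the barrier in electronic energy above the minimum at the reactant end of the path at M06-2X/def2-TZVP//B3LYP-D3(BJ)/def2-SVP in the gas phase lies 38.4 kcal/mol under the calculated value.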